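Given `c1ccc(-c2cc[n:8]cc2)cc1.C[C:9](=[O:5])[O:3][OH:7]>>c1ccc(-c2cc[n+:8]([O-:7])cc2)cc1.C[C:9]([OH:5])=[O:3]`, which bonds have to be made and broken, and what barrier does the step carry? Two bonds form, N8-O7 and H7-O5, and two bonds break, O7-H7 and O7-O3. The step drawn here, read from left to right, is an oxidation of a pyridine at nitrogen to its N-oxide by a peracid. The pyridine is `c1ccc(-c2cc[n:8]cc2)cc1`: a six-membered ring with N8 as its one nitrogen and a phenyl ring on the carbon across the ring from N8. N8 is neutral, is bonded to its two ring carbons and to nothing else, and bears no hydrogen. The peracid is `C[C:9](=[O:5])[O:3][OH:7]`, peracetic acid, with a methyl group on C9. C9 is double-bonded to O5 and single-bonded to O3, and O3 continues the chain to O7, which bears H7. The oxygen that N8 receives is O7, the outer oxygen of that chain, and it comes to N8 stripped of both O3 and H7. At C9, O3-C9 rises to a double bond and C9-O5 drops to a single bond. New in `[O-:7][n+:8]1ccc(-c2ccccc2)cc1` is the bond from N8 to O7: N8 now bears a positive formal charge and O7, bonded to N8 alone, a negative one. The second product, `C[C:9](=[O:3])[OH:5]`, is acetic acid, in which O5 bears the former H7. On geometries from B3LYP-D3(BJ)/def2-SVP throughout: electronic energies in the gas phase, with barriers from the separated molecules. This step's barrier reads 12.0 kcal/mol at B3LYP-D3(BJ)/def2-SVP and 22.5 kcal/mol at ωB97M-V/def2-TZVP, a move by +10.5 kcal/mol. In its class 58 steps are computed alike, median move +10.6 kcal/mol; the middle eight tenths reach from +10.1 kcal/mol to +12.0 kcal/mol: this step lies inside that span. For a next step computed alike expect the barrier at ωB97M-V/def2-TZVP within 1.4 kcal/mol of its barrier at B3LYP-D3(BJ)/def2-SVP plus the class's median: of the steps counted, eight of ten or more bear that out. On this step itself the barrier at B3LYP-D3(BJ)/def2-SVP lies 10.5 kcal/mol from the one at ωB97M-V/def2-TZVP; the median added brings it to 22.6 kcal/mol, 0.1 kcal/mol away: within the allowance. This step belongs to the 58 steps counted.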